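`C[C@@:2]1(C(F)F)[CH:6]=[CH:4][O:3]1>>C/[C:2](C(F)F)=[CH:6]/[CH:4]=[O:3]` and `C[C@:2]1(F)[CH:6]=[CH:4][O:3]1>>C/[C:2](F)=[CH:6]/[CH:4]=[O:3]`.

The two reactions drawn here belong to one class: read from left to right, each is a four-electron ring opening of a 2H-oxete.

Same in both: a four-membered ring made of C2, C6, C4 and O3, with a double bond between C4 and C6 and a methyl group on C2. O3-C2 breaks, and that opens the ring; no bond forms between atoms that were apart. O3-C4 rises to a double bond, C6-C2 rises to a double bond, and C4-C6 drops to a single bond. The one change between the two: C2 of the difluoromethyl member carries a difluoromethyl group, and C2 of the fluoro member carries a fluorine atom in that place. The varied group stands directly on a reacting atom, the carbon that loses its bond to O3. Products: open-chain aldehydes, with O3 as the carbonyl oxygen on C4. C6 links the aldehyde carbon to C2, and C2 keeps the methyl group and the varied group on the C6-C2 double bond.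

The two barriers have the same kind of zero: the reactant at its lowest located minimum; the geometries come from B3LYP-D3(BJ)/def2-SVP for both kinds of energy, the harmonic frequencies from the same level; the level B3LYP-D3(BJ)/def2-SVP and the gas phase apply to every barrier here; a gap is called only where it is larger than 1.0 kcal/mol; a free energy here means 298.15 K and an ideal gas at 1 atm for every molecule.

In electronic energy the barrier is 24.8 kcal/mol for the difluoromethyl member and 25.4 kcal/mol for the fluoro member: 0.6 kcal/mol apart, and so too close to call.

In free energy, the difluoromethyl member has a barrier of 22.0 kcal/mol and the fluoro member one of 23.1 kcal/mol; between the two lies a gap of 1.1 kcal/mol, the difluoromethyl member being the lower.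

The change from electronic energy to free energy moves the difluoromethyl member's barrier by -2.8 kcal/mol and the fluoro member's by -2.3 kcal/mol; taken as the fluoro member's barrier less the difluoromethyl member's, the gap is +0.6 kcal/mol in electronic energy and +1.1 kcal/mol in free energy, a move of 0.5 kcal/mol.

Across 368 counted pairs of 264 reactions in this class, a barrier's move has a median size of 1.9 kcal/mol, a gap's move one of 0.4 kcal/mol, and eight of ten gaps move by no more than 1.0 kcal/mol; where the gap is called in electronic energy, in 296 pairs, the order holds in free energy in 282, turns in none and is too close to call in 14; this pair is one of those counted.

With a further pair of the class in view, the gap in free energy is usually found within 1.0 kcal/mol of the gap in electronic energy; against a gap's 0.4 kcal/mol, a barrier's own median move is 1.9 kcal/mol: twice as much or more; how true the harmonic treatment is lies outside these numbers.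

This pair's own move of the gap, 0.5 kcal/mol, lies within the 1.0 kcal/mol that covers eight cases of ten; and an order that cannot be called in electronic energy is called in free energy: the lower barrier is the difluoromethyl member's.

How often such an estimate holds was counted on some computed cases of the class; for further cases it may hold less often.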